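`F[C:6]F.Fc1cc(F)cc([C:3]#[C:4]C(F)(F)F)c1`

Notes to self: carbene addition across a triple bond, four aryl alkynes. Look at the reacting atoms first. C6 is the carbene carbon and carries two fluorines. C3 and C4 are the alkyne carbons: C4 bears the trifluoromethyl group, C3 bears an aryl ring. Drawn for the 3,5-difluorophenyl member: `F[C:6]F.Fc1cc(F)cc([C:3]#[C:4]C(F)(F)F)c1>>Fc1cc(F)cc([C:3]2=[C:4](C(F)(F)F)[C:6]2(F)F)c1`. The carbene `F[C:6]F` is the same partner in all four members, and only the alkyne changes. Two bonds form, C6-C3 and C6-C4. C3-C4 is drawn triple in the alkyne and double in the product. The product as drawn holds a three-membered ring.

What differs is the ring on C3. Three of the alkynes carry one group para to the ring carbon bonded to C3: `COC(=O)c1ccc(C#CC(F)(F)F)cc1` with its ester group, `O=[N+]([O-])c1ccc(C#CC(F)(F)F)cc1` with its nitro group, `CC(=O)c1ccc(C#CC(F)(F)F)cc1` with its acetyl group. The ester and acetyl groups are joined to the ring through a carbonyl carbon, the nitro group through nitrogen. The fourth alkyne, `Fc1cc(F)cc(C#CC(F)(F)F)c1`, has two fluorines instead, both meta to that same ring carbon.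

What should happen to the barrier, from the structures alone? The forecaster reasoned that the trifluoromethyl group would push the empty pi orbital of the alkyne very low. It reasoned that the main interaction would then be donation from the carbene lone pair into that orbital. The forecaster expected that a stronger pull from the ring would lower the barrier. The forecaster argued that the nitro group would be the strongest acceptor and would conjugate directly with C3 through the ring, which would give it the lowest barrier. The acetyl group should come next. The forecaster thought that the alkoxy oxygen of the ester group would feed density back into its carbonyl and would blunt its pull, which would place that member third. The forecaster reasoned that the two meta fluorines would withdraw only inductively and could not conjugate with the position bearing C3, so that member should have the highest barrier.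

Before any energy, the convention: unless something else is named, an energy here is an electronic energy at ωB97M-V/def2-TZVP on geometries from B3LYP-D3(BJ)/def2-SVP in the gas phase, and a barrier is counted from the complex of the two partners. On the barriers: the blind forecast that the barriers would rise in the order the 4-nitrophenyl member, the 4-acetylphenyl member, the 4-(methoxycarbonyl)phenyl member and the 3,5-difluorophenyl member stays open: the calculation does not settle it: in rising order of the barrier in electronic energy above the complex of the two partners at ωB97M-V/def2-TZVP//B3LYP-D3(BJ)/def2-SVP in the gas phase: the 4-(methoxycarbonyl)phenyl member, 7.8 kcal/mol, and the 4-acetylphenyl member, 7.8 kcal/mol, and the 4-nitrophenyl member, 7.8 kcal/mol, and the 3,5-difluorophenyl member, 8.0 kcal/mol, about the same. Put as one figure, the calculation has a range of 0.2 kcal/mol between the lowest and the highest value of the barrier in electronic energy above the complex of the two partners at ωB97M-V/def2-TZVP//B3LYP-D3(BJ)/def2-SVP in the gas phase in the series.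

Now the reaction energies. In rising order of the reaction energy in electronic energy between the minima at the two ends of the path at ωB97M-V/def2-TZVP//B3LYP-D3(BJ)/def2-SVP in the gas phase: the 3,5-difluorophenyl member, -49.5 kcal/mol, and the 4-(methoxycarbonyl)phenyl member, -49.5 kcal/mol, and the 4-acetylphenyl member, -49.5 kcal/mol, and the 4-nitrophenyl member, -49.3 kcal/mol, about the same.

The saddle points come next. Distances there come to 2.70 Å for C6-C3 and 2.15 Å for C6-C4 at the transition state of the 3,5-difluorophenyl member and 2.70 Å for C6-C3 and 2.15 Å for C6-C4 at the transition state of the 4-(methoxycarbonyl)phenyl member. C6-C4 at the transition state of the 4-nitrophenyl member, 2.15 Å, is shorter than C6-C3, 2.68 Å, and C6-C3 at the transition state of the 4-acetylphenyl member, 2.69 Å, is longer than C6-C4, 2.15 Å.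

By bond order is meant the Wiberg bond order in the IAO basis, at B3LYP-D3(BJ)/def2-SVP. How far have the new bonds come at the saddle point? On average the two forming bonds stand at 22% of their change in bond order at the transition state of the 3,5-difluorophenyl member, and on average the two forming bonds stand at 22% of their change in bond order at the transition state of the 4-(methoxycarbonyl)phenyl member. On average the two forming bonds stand at 21% of their change in bond order at the transition state of the 4-nitrophenyl member, and on average the two forming bonds stand at 22% of their change in bond order at the transition state of the 4-acetylphenyl member.

And how evenly do they change? The optimised structures carry a synchronicity of 0.80 at the transition state of the 3,5-difluorophenyl member and a synchronicity of 0.80 at the transition state of the 4-(methoxycarbonyl)phenyl member. Beside these stand a synchronicity of 0.80 at the transition state of the 4-nitrophenyl member and a synchronicity of 0.81 at the transition state of the 4-acetylphenyl member. The transition state is early in all four members.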